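How high is the barrier for the step `N#Cc1cccc(/[CH:7]=[CH:1]/[CH2:2][O:6][C:3](C(Cl)(Cl)Cl)=[NH:8])c1>>N#Cc1cccc([C@H:7]([CH:1]=[CH2:2])[NH:8][C:3](C(Cl)(Cl)Cl)=[O:6])c1`, and how far have its bonds come at the transition state?

The forecaster reasoned that the reactant would draw stabilisation from conjugation of its alkene with the aryl ring, and that a terminal alkene in the product would have none of it. The forecaster expected that loss to add to the barrier.

Before we follow that thought further, read the drawing with me. C7 carries the aryl ring with its meta cyano group, C2 is the methylene end bound to O6, and C3 carries the trichloromethyl group between O6 and N8. N8-C7 forms and O6-C2 breaks. C1-C7 drops to a single bond and C2-C1 rises to a double bond, while N8-C3 drops to a single bond and C3-O6 rises to a double bond.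

The step drawn here, read from left to right, is a [3,3]-sigmatropic rearrangement of an allylic imidate to an amide (the Overman type).

Now back to the forecast. The forecaster reasoned that the aryl ring would make C7 benzylic, so that this carbon could tolerate considerable positive charge at the transition state. The forecaster thought the meta cyano group would blunt that stabilisation somewhat. The oxygen was thought to depart with negative charge drawn toward the nitrogen and the trichloromethyl group. From this the forecaster expected O6-C2 to be well stretched, and N8-C7 should still be long. The forecaster judged the bonding to be roughly midway between reactant and product, so the transition state should be central. The forecaster assumed that this step would need heating without a catalyst, and it expected a barrier to suit such a step.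

With that in mind, let us turn to the calculation and take one question at a time. What follows is free energy (harmonic, 1 atm) at B3LYP-D3(BJ)/def2-TZVP on geometries from B3LYP-D3(BJ)/def2-SVP in the gas phase wherever nothing else is named, with each barrier counted from the reactant at its lowest located minimum. For the height of the step, the calculation gives a barrier of 29.3 kcal/mol in free energy (harmonic, 1 atm) above the reactant at its lowest located minimum at B3LYP-D3(BJ)/def2-TZVP//B3LYP-D3(BJ)/def2-SVP in the gas phase. The blind forecast of 27.0 kcal/mol for the barrier in free energy (harmonic, 1 atm) above the reactant at its lowest located minimum at B3LYP-D3(BJ)/def2-TZVP//B3LYP-D3(BJ)/def2-SVP in the gas phase lies 2.3 kcal/mol under the calculated value. The path runs in one stage. The step as a whole carries a reaction energy in free energy (harmonic, 1 atm) between the separate, relaxed molecules of the two sides at B3LYP-D3(BJ)/def2-TZVP//B3LYP-D3(BJ)/def2-SVP in the gas phase that comes to -13.4 kcal/mol.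

Next comes the saddle point itself. In the optimised structure the reacting atoms form a ring of six atoms in a chair, lying roughly as in the chair form of cyclohexane. This structure has a single imaginary frequency of 372i cm-1. Of the stretching of the two forming and breaking bonds in the imaginary mode, O6-C2 makes up 56%.

Take the breaking bond now. It shows O6-C2 at 1.44 Å at the reactant end of the path and O6-C2 at 2.04 Å at the transition state. The forecast of 2.05 Å for O6-C2 is 0.01 Å longer than the calculated value and counts as a hit.

For the forming bond the calculation has N8-C7 at 1.47 Å at the product end of the path, against N8-C7 at 2.23 Å at the transition state. The forecast of 2.30 Å for N8-C7 is 0.07 Å longer than the calculated value and counts as a hit.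

That leaves the question of how far each bond has come. Charges are IAO charges and bond orders are Wiberg bond orders in the IAO basis, at B3LYP-D3(BJ)/def2-SVP. The two bonds drawn as forming and breaking carry an N8-C7 bond order of 0.28 at the transition state and an O6-C2 bond order of 0.32. Around the ring stand a C3-O6 bond order of 1.42 and a C2-C1 bond order of 1.47. The calculation adds an N8-C3 bond order of 1.54 and a C1-C7 bond order of 1.43. N8-C7 has made 29% of its change in bond order, and O6-C2 has made 64% of its change in bond order. On average the two forming and breaking bonds stand at 46% of their change in bond order. The blind forecast that the transition state would be central holds: the saddle point is central. On the same geometries the more reliable ωB97M-V/def2-TZVP puts this step's barrier 7.1 kcal/mol higher than B3LYP-D3(BJ)/def2-TZVP does.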